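At the reactant end of the path two separate molecules lie side by side in a complex, and every bond is still as drawn. The first is `C/[N:3]=[O+:5]/[CH2-:6]`. Its chain runs from a methyl group to N3, from N3 by a double bond to O5, and from O5 to the terminal methylene carbon C6. O5 carries a formal positive charge and C6 a formal negative one. The second molecule is `[H]/N=[CH:1]/C`. Its carbon C1 is doubly bonded to an imine nitrogen and also bears a methyl group and the hydrogen H1. The product is `[H]/N=[C:1](/C)[N:3](C)[O:5][CH3:6]`. In it C1 keeps its double bond to the imine nitrogen and its methyl group, but H1 has gone and N3 stands in its place. N3 is now singly bonded to its methyl group, to C1 and to O5, and C6 has become the carbon of a methoxy group.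

Reading the two ends against each other gives the list of changes. C6-H1 forms. N3-C1 forms. C1-H1 breaks. H1 thus passes from C1 to C6, while N3 takes the place that H1 leaves on C1.

Three questions are open. Does the path run through one stage or through several? Where on it does the transition state lie? How far has each of the three bonds come there?

Two conventions are needed for what comes next: bond orders are Wiberg bond orders in the IAO basis, and barriers are counted from the complex of the two partners; unless something else is named they are given in electronic energy, in the gas phase, at B3LYP-D3(BJ)/def2-SVP.

On the number of stages, the path has a single stage. The place to look on the way up is the triangle of C1, H1 and C6, along with the gap from N3 to C1: 25% into the stretch of the path in which the bonds change, the electronic energy at B3LYP-D3(BJ)/def2-SVP in the gas phase stands at 11.1 kcal/mol above the complex of the two partners; C6-H1 is 1.74 Å long (bond order 0.16), N3-C1 is 2.24 Å long (0.21), C1-H1 is 1.14 Å long (0.78).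

The next thing to locate is the top of the profile, and in the calculation the transition state lies at 35% of the stretch of the path in which the bonds change. By the criterion of bond change, judged by how far the bond changes have come, the transition state is early. As to the three bonds against one another, C6-H1, N3-C1 and C1-H1 are about equally far along at the transition state.

The height of this saddle point comes out as a 12.8 kcal/mol barrier in electronic energy above the complex of the two partners at B3LYP-D3(BJ)/def2-SVP in the gas phase. A single-point energy on the same geometries yields a 15.3 kcal/mol barrier in electronic energy above the complex of the two partners at ωB97M-V/def2-TZVP//B3LYP-D3(BJ)/def2-SVP in the gas phase.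

Beyond the saddle point the things to check are where H1 now sits and what distance still separates N3 from C1: 75% into the stretch of the path in which the bonds change, the electronic energy at B3LYP-D3(BJ)/def2-SVP in the gas phase stands at 28.9 kcal/mol below the complex of the two partners; C6-H1 is 1.10 Å long (bond order 0.93), N3-C1 is 1.80 Å long (0.78), C1-H1 is 2.15 Å long (0.02).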